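I start with what is drawn. One partner is `C=[C:9]=[C:6]=C`, a chain of four carbons with three double bonds in a row. C9 and C6 are the two inner carbons. Each of them carries a methylene end and nothing else. The other partner is `[H]/[N:8]=[O+:4]/[NH-:2]`, a chain of three atoms. O4 sits in the middle with a formal positive charge. N8 on one side is drawn with a double bond to oxygen and bears one hydrogen. N2 on the other side bears one hydrogen and the formal negative charge.

Now the product, `C=[C:9]1[C:6](=C)[NH:8][O:4][NH:2]1`. I trace its ring: C9, C6, N8, O4, N2, and back to C9. That is a ring of five atoms as drawn. Both methylene ends are still there, each still drawn with its double bond to a ring carbon. No formal charge is left.

I list the changes. N2-C9 forms. N8-C6 forms. C6-C9 drops to a single bond. N8-O4 drops to a single bond. The reacting atoms form a ring of five atoms at the transition state.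

The carbon chain is the same read from either end. The three-atom chain has a nitrogen with one hydrogen at each end. This leaves my questions. Do the two new bonds change as a pair or in sequence? Where on the path does the transition state lie? How high is the barrier? Where do the atoms stand near the product end?

I settle the terms and move on: by bond order is meant the Wiberg bond order in the IAO basis, by charge the IAO charge. I also need a convention for energies: energies are given in electronic energy at B3LYP-D3(BJ)/def2-SVP in the gas phase, unless something else is named, and a barrier is counted from the complex of the two partners.

I take the sequence question. The calculation finds that along the path N2-C9 and N8-C6 change together.

Next, the position of the top. I ask the computed path, and the transition state lies at 28% of the stretch of the path in which the bonds change.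

Now the height. The climb comes out as a barrier in electronic energy above the complex of the two partners at B3LYP-D3(BJ)/def2-SVP in the gas phase that comes to 6.7 kcal/mol. Beside it I set a barrier in electronic energy above the complex of the two partners at ωB97M-V/def2-TZVP//B3LYP-D3(BJ)/def2-SVP in the gas phase that comes to 7.9 kcal/mol.

I walk on past the top. What I look at is the pair of nitrogen-carbon distances, one on each side of the ring that is closing, and the bond order that goes with each. In the middle of the stretch I stop: 50% into the stretch of the path in which the bonds change, the electronic energy at B3LYP-D3(BJ)/def2-SVP in the gas phase stands at 0.2 kcal/mol below the complex of the two partners; N2-C9 is 2.09 Å long (bond order 0.53), N8-C6 is 2.09 Å long (0.53).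

What do I look at next? The same two contacts again, and the energy beside them. I go close to the product end, where the drawn ring has ordinary single bonds from nitrogen to carbon. There the optimised path has this: 97% into that stretch the energy stands at -68.7 kcal/mol; N2-C9 is 1.52 Å long (bond order 1.01), N8-C6 is 1.52 Å long (1.01).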